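`CCO[C:1](=O)[O:6]/[CH:5]=[CH:3]\[CH:4]=[N:9]\C`

C1 carries an ethoxy group and a carbonyl oxygen, and its third neighbour is O6. O6 sits on C5, which is double-bonded to C3. C3 is joined to C4, and C4 is double-bonded to N9, which bears a methyl group.

The step as drawn is `CCO[C:1](=O)[O:6]/[CH:5]=[CH:3]\[CH:4]=[N:9]\C>>CCO[C:1](=O)[N:9](C)/[CH:4]=[CH:3]\[CH:5]=[O:6]`. The N9-C1 bond forms and the O6-C1 bond breaks; C4-C3 and C5-O6 rise to double bonds, while N9-C4 and C3-C5 drop to single bonds. The step drawn here, read from left to right, is a 1,5-shift of an acyl group from oxygen to nitrogen.

What should such a step cost? The forecaster pictured the lone pair of N9 reaching C1 in one concerted step. It thought that charge separation at the saddle point would go unrelieved in the gas phase and push the barrier up; it also reasoned that the preorganized chain and the ethoxy group would ease the climb. The forecaster reasoned that the product would gain from its carbamate and its conjugated aldehyde, and it expected the step to run clearly downhill.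

So how high is the barrier? Unless something else is named, an energy here is an electronic energy at ωB97M-V/def2-TZVP on geometries from B3LYP-D3(BJ)/def2-SVP in the gas phase, and a barrier is counted from the reactant at its lowest located minimum. The calculation gives a barrier in electronic energy above the reactant at its lowest located minimum at ωB97M-V/def2-TZVP//B3LYP-D3(BJ)/def2-SVP in the gas phase that comes to 16.3 kcal/mol. The blind forecast of 23.0 kcal/mol for the barrier in electronic energy above the reactant at its lowest located minimum at ωB97M-V/def2-TZVP//B3LYP-D3(BJ)/def2-SVP in the gas phase lies 6.7 kcal/mol over the calculated value.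

What does that barrier become in other kinds of energy? Zero-point energy brings a barrier in electronic energy with zero-point energy above the reactant at its lowest located minimum at ωB97M-V/def2-TZVP//B3LYP-D3(BJ)/def2-SVP in the gas phase that comes to 15.9 kcal/mol. The enthalpy of activation is the enthalpy of the saddle point minus that of the reactant, with zero-point and thermal vibrational energy counted in. Here the saddle point lies at a barrier in enthalpy above the reactant at its lowest located minimum at ωB97M-V/def2-TZVP//B3LYP-D3(BJ)/def2-SVP in the gas phase that comes to 15.1 kcal/mol. The next kind of energy yields a barrier in free energy (harmonic, 1 atm) above the reactant at its lowest located minimum at ωB97M-V/def2-TZVP//B3LYP-D3(BJ)/def2-SVP in the gas phase that comes to 17.7 kcal/mol. A separate treatment of the low modes yields a barrier in free energy (low modes after Grimme, 1 atm) above the reactant at its lowest located minimum at ωB97M-V/def2-TZVP//B3LYP-D3(BJ)/def2-SVP in the gas phase that comes to 17.3 kcal/mol. The change of standard state brings a barrier in free energy (harmonic, 1 M) above the reactant at its lowest located minimum at ωB97M-V/def2-TZVP//B3LYP-D3(BJ)/def2-SVP in the gas phase that comes to 17.7 kcal/mol and a barrier in free energy (low modes after Grimme, 1 M) above the reactant at its lowest located minimum at ωB97M-V/def2-TZVP//B3LYP-D3(BJ)/def2-SVP in the gas phase that comes to 17.3 kcal/mol.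

Does the answer depend on the functional? With the saddle point and the minima on both sides kept as optimised at B3LYP-D3(BJ)/def2-SVP, the barrier in electronic energy above the reactant at its lowest located minimum in the gas phase comes to 14.0 kcal/mol at B3LYP-D3(BJ)/def2-SVP, 17.1 kcal/mol at M06-2X/def2-TZVP, 12.5 kcal/mol at PBE0-D3(BJ)/def2-SVP and 16.3 kcal/mol at ωB97M-V/def2-TZVP. Taking the geometry's own level as the start, going from B3LYP-D3(BJ)/def2-SVP to M06-2X/def2-TZVP//B3LYP-D3(BJ)/def2-SVP, in electronic energy in the gas phase, raises the barrier, counted from the reactant at its lowest located minimum, by 3.1 kcal/mol. From that same start, going from B3LYP-D3(BJ)/def2-SVP to PBE0-D3(BJ)/def2-SVP//B3LYP-D3(BJ)/def2-SVP, in electronic energy in the gas phase, lowers the barrier, counted from the reactant at its lowest located minimum, by 1.5 kcal/mol.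

What does a surrounding medium do? For the first solvent, going from the gas phase to a conductor-like polarizable continuum model of toluene at B3LYP-D3(BJ)/def2-SVP, in electronic energy, lowers the barrier, counted from the reactant at its lowest located minimum, by 1.3 kcal/mol, and going from the gas phase to the SMD (solvation model based on density) continuum model of toluene at B3LYP-D3(BJ)/def2-SVP, in electronic energy, lowers the barrier, counted from the reactant at its lowest located minimum, by 2.1 kcal/mol. For the second solvent, going from the gas phase to a conductor-like polarizable continuum model of acetonitrile at B3LYP-D3(BJ)/def2-SVP, in electronic energy, lowers the barrier, counted from the reactant at its lowest located minimum, by 2.5 kcal/mol, and going from the gas phase to the SMD (solvation model based on density) continuum model of acetonitrile at B3LYP-D3(BJ)/def2-SVP, in electronic energy, lowers the barrier, counted from the reactant at its lowest located minimum, by 3.0 kcal/mol.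

Where does the step lead? The path ends with a reaction energy in electronic energy between the minima at the two ends of the path at ωB97M-V/def2-TZVP//B3LYP-D3(BJ)/def2-SVP in the gas phase that comes to -10.3 kcal/mol. The geometry's own level has a reaction energy in electronic energy between the minima at the two ends of the path at B3LYP-D3(BJ)/def2-SVP in the gas phase that comes to -13.1 kcal/mol. The separated molecules show a reaction energy in electronic energy between the separate, relaxed molecules of the two sides at ωB97M-V/def2-TZVP//B3LYP-D3(BJ)/def2-SVP in the gas phase that comes to -8.2 kcal/mol. The blind forecast of -18.0 kcal/mol for the reaction energy in electronic energy between the separate, relaxed molecules of the two sides at ωB97M-V/def2-TZVP//B3LYP-D3(BJ)/def2-SVP in the gas phase lies 9.8 kcal/mol under the calculated value.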